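`FC(F)(F)[C:1]([O:8][CH2:2][C:5](C1CC1)=[CH2:9])=[NH:6]`

A trifluoromethyl group sits on C1, the carbon that carries both O8 and N6, and a cyclopropyl ring sits on C5, the carbon between the methylene C2 and the methylene end C9. Neither C1 nor C5 belongs to a bond drawn as forming or breaking; each stands next to the atoms of those bonds. The step as drawn is `FC(F)(F)[C:1]([O:8][CH2:2][C:5](C1CC1)=[CH2:9])=[NH:6]>>FC(F)(F)[C:1](=[O:8])[NH:6][CH2:9][C:5](C1CC1)=[CH2:2]`. As drawn, from left to right, this step is a [3,3]-sigmatropic rearrangement of an allylic imidate to an amide (the Overman type).

Reading the two sides, N6-C9 forms and O8-C2 breaks. In the same step C1-O8 rises to a double bond, N6-C1 drops to a single bond, C2-C5 rises to a double bond and C5-C9 drops to a single bond. At the saddle point the reacting atoms form a ring of six atoms, in the chair shape. That saddle point and the minima on both sides were optimised at B3LYP-D3(BJ)/def2-SVP, and every other level discussed here is a single point on those geometries.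

A barrier quoted for this step is a barrier at some level. How high is it at each of the levels examined, and how far does each number lie from the one at the geometry's own level? What does the reaction energy come to at each? Throughout, the level is B3LYP-D3(BJ)/def2-SVP in the gas phase, the energies are given in electronic energy and a barrier is counted from the reactant at its lowest located minimum, unless something else is named.

The calculation starts from a barrier of 33.0 kcal/mol above the reactant at its lowest located minimum, in electronic energy at B3LYP-D3(BJ)/def2-SVP in the gas phase. The first single point yields a barrier of 35.1 kcal/mol above the reactant at its lowest located minimum, in electronic energy at B3LYP/def2-SVP//B3LYP-D3(BJ)/def2-SVP in the gas phase. Another functional on this basis set brings a barrier of 36.8 kcal/mol above the reactant at its lowest located minimum, in electronic energy at PBE0-D3(BJ)/def2-SVP//B3LYP-D3(BJ)/def2-SVP in the gas phase. A third functional is examined with two basis sets, and the first of these pairs yields a barrier of 40.1 kcal/mol above the reactant at its lowest located minimum, in electronic energy at M06-2X/6-31G(d)//B3LYP-D3(BJ)/def2-SVP in the gas phase. The second pair brings a barrier of 39.8 kcal/mol above the reactant at its lowest located minimum, in electronic energy at M06-2X/def2-TZVP//B3LYP-D3(BJ)/def2-SVP in the gas phase.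

Now the energy of the whole step. At the geometry's own level stands a reaction energy that comes to -20.0 kcal/mol between the reactant and the product, each at its lowest located minimum, in electronic energy at B3LYP-D3(BJ)/def2-SVP in the gas phase. Next comes a reaction energy that comes to -19.6 kcal/mol between the reactant and the product, each at its lowest located minimum, in electronic energy at B3LYP/def2-SVP//B3LYP-D3(BJ)/def2-SVP in the gas phase. The third entry is a reaction energy that comes to -21.1 kcal/mol between the reactant and the product, each at its lowest located minimum, in electronic energy at PBE0-D3(BJ)/def2-SVP//B3LYP-D3(BJ)/def2-SVP in the gas phase. The two remaining entries are a reaction energy that comes to -17.1 kcal/mol between the reactant and the product, each at its lowest located minimum, in electronic energy at M06-2X/6-31G(d)//B3LYP-D3(BJ)/def2-SVP in the gas phase and a reaction energy that comes to -16.9 kcal/mol between the reactant and the product, each at its lowest located minimum, in electronic energy at M06-2X/def2-TZVP//B3LYP-D3(BJ)/def2-SVP in the gas phase.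

The shifts in the barrier come in the same sequence of levels. To begin with, going from B3LYP-D3(BJ)/def2-SVP to B3LYP/def2-SVP//B3LYP-D3(BJ)/def2-SVP, in electronic energy in the gas phase, raises the barrier, counted from the reactant at its lowest located minimum, by 2.1 kcal/mol. Likewise, going from B3LYP-D3(BJ)/def2-SVP to PBE0-D3(BJ)/def2-SVP//B3LYP-D3(BJ)/def2-SVP, in electronic energy in the gas phase, raises the barrier, counted from the reactant at its lowest located minimum, by 3.8 kcal/mol. For the third functional, going from B3LYP-D3(BJ)/def2-SVP to M06-2X/6-31G(d)//B3LYP-D3(BJ)/def2-SVP, in electronic energy in the gas phase, raises the barrier, counted from the reactant at its lowest located minimum, by 7.1 kcal/mol. With its second basis set, going from B3LYP-D3(BJ)/def2-SVP to M06-2X/def2-TZVP//B3LYP-D3(BJ)/def2-SVP, in electronic energy in the gas phase, raises the barrier, counted from the reactant at its lowest located minimum, by 6.8 kcal/mol.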